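In `C[C:2](N)([OH:1])[CH2:9]O.[NH:6]=[CH2:3]>>C[C:2](N)=[O:1].O[CH2:9][CH2:3][NH2:6]`, the bonds to be made are C9-C3 and N6-H1, and the bonds to be broken are C9-C2 and H1-O1. By its class are meant the steps of two public data sets, computed anew, that share its pattern of bonds formed, broken and changed in order between the same elements.

What enters the step? One partner, `C[C:2](N)([OH:1])[CH2:9]O`, is a chain of three carbons. Its middle carbon, C2, bears four groups: a methyl group, an amino group, the hydroxyl oxygen O1 with its hydrogen H1, and the methylene carbon C9. C2 has no hydrogen of its own. C9 bears two hydrogens and a second hydroxyl group. The other partner, `[CH2:3]=[NH:6]`, is methanimine: C3 bears two hydrogens and is double-bonded to N6, and N6 bears one hydrogen.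

Which atoms change partners? Carbon C9 parts from C2 and attaches to C3: C9-C2 breaks and C9-C3 forms. Hydrogen H1 parts from O1 and attaches to N6: H1-O1 breaks and N6-H1 forms. In the same step, C2-O1 rises to a double bond and C3-N6 drops to a single bond.

What shape do the reacting atoms take at the saddle point? They form a ring of six atoms, running from C2 through C9, C3, N6, H1 and O1 and back to C2.

What comes out? The step gives two molecules. One is acetamide, `C[C:2](N)=[O:1]`, in which C2 bears the methyl group, the amino group and a double bond to O1. The other is ethanolamine, `[NH2:6][CH2:3][CH2:9]O`, in which the new C9-C3 bond joins the two methylene carbons, and N6 bears the former H1 beside its original hydrogen.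

Both barriers are electronic energies in the gas phase, counted from the separated molecules, on geometries from B3LYP-D3(BJ)/def2-SVP. This step's barrier is 54.3 kcal/mol at B3LYP/def2-SVP and 48.4 kcal/mol at B3LYP-D3(BJ)/def2-SVP: it moves by -5.9 kcal/mol. Over 130 steps of the class, computed alike, that change has a median of -6.7 kcal/mol; its middle eight tenths run from -8.1 kcal/mol to -5.5 kcal/mol: this step lies inside that span. A next step of this class computed alike: its barrier at B3LYP/def2-SVP plus the class's median, give or take 1.4 kcal/mol, is what to expect at B3LYP-D3(BJ)/def2-SVP: it held in eight of ten or more of these steps. On this step itself 54.3 kcal/mol with the median added gives 47.6 kcal/mol, 0.8 kcal/mol from the 48.4 kcal/mol at B3LYP-D3(BJ)/def2-SVP: within that allowance; without the median added the miss is 5.9 kcal/mol; this step is itself among the 130 steps counted. On the same geometries the more reliable ωB97M-V/def2-TZVP gives this step a barrier of 63.9 kcal/mol.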